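Start with the groups, as drawn in `CCOC(=O)C[CH2:9][N+:6]#[C-:7]>>CCOC(=O)C[CH2:9][C:7]#[N:6]`. C9 is a methylene carbon with two hydrogens. One of its neighbours is N6; the other is a second methylene carbon, unlabelled, and that carbon is bonded to the carbonyl carbon of an ethyl ester. Two methylene carbons therefore separate N6 from the carbonyl carbon.

The step drawn here, read from left to right, is a rearrangement of an isocyanide to a nitrile.

The reactant is an open chain with no ring in it. At the end of the chain stands the isocyano group: N6 is bonded to C9 and, by a triple bond, to C7. N6 carries a formal positive charge, C7 carries a formal negative charge, and C7 has no other neighbour. The chain is thus attached to this group through nitrogen, and the terminal atom is carbon.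

Two bonds change. C9-N6 breaks and C9-C7 forms. C9 exchanges N6 for C7 as its bonded partner, and C7 is an atom of the group that C9 already carries. The atom count is the same on both sides. The two hydrogens on C9 stay on C9 in the drawing. The ethyl group, the two ester oxygens, the carbonyl carbon and the unlabelled methylene next to it are all outside the bonds that change.

The product has a cyano group on the chain: the new bond joins C9 to C7, C7 now bears C9 and the triple bond to N6, N6 is the terminal atom, and neither atom carries a formal charge.

Both barriers are electronic energies in the gas phase, counted from the reactant at its lowest located minimum, on geometries from B3LYP-D3(BJ)/def2-SVP. 43.8 kcal/mol at B3LYP-D3(BJ)/def2-SVP, 40.3 kcal/mol at B3LYP-D3(BJ)/def2-TZVP: this step's barrier moves by -3.5 kcal/mol between the two. Its class, 192 steps computed alike, has a median of -2.8 kcal/mol for that change, with eight of ten from -3.4 kcal/mol to -2.5 kcal/mol: this step lies under the lower end of that span. In eight of ten or more of these steps the class's median, added to the barrier at B3LYP-D3(BJ)/def2-SVP, gave the barrier at B3LYP-D3(BJ)/def2-TZVP to within 0.6 kcal/mol: on a next step of the class computed alike allow for that much. For this step the sum is 41.0 kcal/mol and the barrier at B3LYP-D3(BJ)/def2-TZVP 40.3 kcal/mol: 0.7 kcal/mol apart, outside the allowance.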